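Two bonds have to be made in `F/[CH:3]=[CH:4]/[CH:1]=[CH2:7].CC(=O)OC[CH:2]=[O:6]>>CC(=O)OC[C@H:2]1[C@H:3](F)[CH:4]=[CH:1][CH2:7][O:6]1`: C3-C2 and C7-O6. No single bond of either partner has to be cut. What gives way are the double bonds: C2-O6 drops to a single bond, C3-C4 drops to a single bond and C1-C7 drops to a single bond, while C4-C1 rises to a double bond. In the diene `[CH2:7]=[CH:1]/[CH:4]=[CH:3]/F`, C3 bears the fluorine atom and C7 is the methylene end. In the aldehyde, C2 is the carbonyl carbon and O6 its oxygen. Closing both new bonds joins C2, C3, C4, C1, C7 and O6 into a ring of six atoms, and the product `CC(=O)OC[C@@H:2]1[O:6][CH2:7][CH:1]=[CH:4][C@H:3]1F` carries fluorine on C3 and the acetoxymethyl group on C2.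

All five reactions start from this same diene, and all five have six reacting atoms in a ring at the transition state. The aldehyde is what varies: `CC(=O)OC[CH:2]=[O:6]` with its acetoxymethyl group, `[O:6]=[CH:2]c1ncco1` with its oxazol-2-yl group, `N#Cc1cccc([CH:2]=[O:6])c1` with its 3-cyanophenyl group, `COC([CH:2]=[O:6])OC` with its dimethoxymethyl group and `[O:6]=[CH:2]c1cc(F)cc(F)c1` with its 3,5-difluorophenyl group. Each of these groups is bonded directly to C2, a reacting atom, and the drawn structures sort them by the atom attached there. In the acetoxymethyl and dimethoxymethyl members that atom is a saturated carbon, bearing one oxygen in the first and two in the second. In the 3-cyanophenyl and 3,5-difluorophenyl members it is a carbon of a phenyl ring. In the oxazol-2-yl member it is the carbon between the oxygen and the nitrogen of a five-membered ring.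

How high is the climb for each aldehyde, and what else changes from member to member along with it? Here the level is ωB97M-V/def2-TZVP//B3LYP-D3(BJ)/def2-SVP in the gas phase, energies are told in electronic energy and a barrier is measured from the separated molecules, save where something else is named. The members are compared by their exo transition states, and the endo ones are left out. In rising order of the barrier in electronic energy above the separated molecules at ωB97M-V/def2-TZVP//B3LYP-D3(BJ)/def2-SVP in the gas phase: the dimethoxymethyl member, 22.7 kcal/mol; the oxazol-2-yl member, 25.9 kcal/mol, and the acetoxymethyl member, 26.1 kcal/mol, and the 3,5-difluorophenyl member, 26.6 kcal/mol, and the 3-cyanophenyl member, 26.7 kcal/mol, about the same. The calculation finds a range of 4.0 kcal/mol between the lowest and the highest value of the barrier in electronic energy above the separated molecules at ωB97M-V/def2-TZVP//B3LYP-D3(BJ)/def2-SVP in the gas phase in the series. A second evaluation yields a range of 4.9 kcal/mol between the lowest and the highest value of the barrier in electronic energy above the separated molecules at B3LYP-D3(BJ)/def2-SVP in the gas phase in the series.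

Does the reaction energy change from member to member along with the barrier? In rising order of the reaction energy in electronic energy between the separate, relaxed molecules of the two sides at ωB97M-V/def2-TZVP//B3LYP-D3(BJ)/def2-SVP in the gas phase: the dimethoxymethyl member, -29.2 kcal/mol, and the acetoxymethyl member, -28.9 kcal/mol, about the same; the oxazol-2-yl member, -27.8 kcal/mol; the 3-cyanophenyl member, -26.0 kcal/mol, and the 3,5-difluorophenyl member, -25.8 kcal/mol, about the same.

The transition state itself is the next place to look, and the charges are IAO charges and the bond orders are of Wiberg's kind, in the IAO basis, at B3LYP-D3(BJ)/def2-SVP. How far have C3-C2 and C7-O6 come there? In the two members with a saturated carbon on C2, the two forming bonds have made 41% of their change in bond order on average at the transition state of the acetoxymethyl member, and the two forming bonds have made 40% of their change in bond order on average at the transition state of the dimethoxymethyl member. In the pair with a phenyl ring, the two forming bonds have made 43% of their change in bond order on average at the transition state of the 3-cyanophenyl member, and the two forming bonds have made 43% of their change in bond order on average at the transition state of the 3,5-difluorophenyl member. For the five-membered ring, the two forming bonds have made 41% of their change in bond order on average at the transition state of the oxazol-2-yl member.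

Where on the path does each saddle point stand? The transition state of the dimethoxymethyl member is early. The transition state of the acetoxymethyl member is central, and the transition state of the oxazol-2-yl member is central. The transition state of the 3-cyanophenyl member is central, and the transition state of the 3,5-difluorophenyl member is central.

How evenly do the two new bonds change? The pair with a saturated carbon shows a synchronicity of 0.93 at the transition state of the acetoxymethyl member and a synchronicity of 0.91 at the transition state of the dimethoxymethyl member. The pair with a phenyl ring shows a synchronicity of 0.98 at the transition state of the 3-cyanophenyl member and a synchronicity of 0.97 at the transition state of the 3,5-difluorophenyl member, and the oxazol-2-yl aldehyde shows a synchronicity of 0.89 at the transition state of the oxazol-2-yl member. Bond by bond, C7-O6 and C3-C2 are about equally far along at the transition state of the 3-cyanophenyl member, and at the transition state of the 3,5-difluorophenyl member, C7-O6 and C3-C2 are about equally far along.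

What remains is the carbonyl unit, the place where the group on C2 stands closest to the new bonds. What charge does O6 carry at the transition state? In rising order of the charge on O6 at the transition state: the acetoxymethyl member, -0.43 e, and the 3-cyanophenyl member, -0.42 e, and the dimethoxymethyl member, -0.42 e, and the 3,5-difluorophenyl member, -0.41 e, about the same; the oxazol-2-yl member, -0.38 e. The carbon bonded to it comes next, and the optimised structures show C2 with a charge of 0.13 e at the transition state of the acetoxymethyl member, C2 with a charge of 0.10 e at the transition state of the oxazol-2-yl member and C2 with a charge of 0.13 e at the transition state of the 3-cyanophenyl member. The set closes with C2 with a charge of 0.12 e at the transition state of the dimethoxymethyl member and C2 with a charge of 0.13 e at the transition state of the 3,5-difluorophenyl member.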